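Exam question: how high is the barrier of this step, and what does that figure depend on?

The reaction is `FC(F)(F)c1cccc(S[C:5]([O:8][CH2:3][CH:4]=[CH2:1])=[S:7])c1>>FC(F)(F)c1cccc(S[C:5](=[O:8])[S:7][CH2:1][CH:4]=[CH2:3])c1`. As drawn, C5 carries the arylthio group with its trifluoromethyl ring, the doubly bonded sulfur S7 and the oxygen O8. O8 bears the allyl group at C3, whose neighbour C4 is doubly bonded to the methylene end C1. The step drawn here, read from left to right, is a concerted [3,3] rearrangement of an O-allylic thiono compound to the S-allylic thiolo compound. S7-C1 forms and O8-C3 breaks; C5-O8 rises to a double bond, S7-C5 drops to a single bond, C3-C4 rises to a double bond and C4-C1 drops to a single bond. At the saddle point the reacting atoms form a ring of six atoms, in the boat shape.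

From the structures one would expect the step to run downhill. The forecaster reasoned that a carbonyl group was far more stable than a thiocarbonyl group. It judged that the new carbon-sulfur single bond was weaker than the lost carbon-oxygen single bond but could not cancel that gain. For the climb, the forecaster reasoned that the large and polarisable sulfur would reach the allyl carbon readily. It expected the boat arrangement to cost extra because of eclipsing along the allyl fragment and a repulsive alignment of the developing double-bond orbitals.

For the numbers, the level is ωB97M-V/def2-TZVP//B3LYP-D3(BJ)/def2-SVP in the gas phase and the energies are given in electronic energy, unless something else is named; a barrier is counted from the reactant at its lowest located minimum. The calculation gives a barrier of 29.1 kcal/mol in electronic energy above the reactant at its lowest located minimum at ωB97M-V/def2-TZVP//B3LYP-D3(BJ)/def2-SVP in the gas phase. As to the height of this climb, the blind forecast of 31.0 kcal/mol for the barrier in electronic energy above the reactant at its lowest located minimum at ωB97M-V/def2-TZVP//B3LYP-D3(BJ)/def2-SVP in the gas phase was 1.9 kcal/mol too high, which counts as a hit.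

A second starting point lies on the path itself, and from there the count comes to a barrier of 28.3 kcal/mol in electronic energy above the minimum at the reactant end of the path at ωB97M-V/def2-TZVP//B3LYP-D3(BJ)/def2-SVP in the gas phase.

The method is the next thing to vary. With the saddle point and the minima on both sides kept as optimised at B3LYP-D3(BJ)/def2-SVP, the barrier in electronic energy above the reactant at its lowest located minimum in the gas phase comes to 23.5 kcal/mol at B3LYP-D3(BJ)/def2-SVP, 22.5 kcal/mol at B3LYP-D3(BJ)/def2-TZVP, 26.1 kcal/mol at PBE0-D3(BJ)/def2-TZVP, 29.7 kcal/mol at ωB97X-D/def2-SVP and 29.1 kcal/mol at ωB97M-V/def2-TZVP. Set against the geometry's own level, in electronic energy in the gas phase, the change from B3LYP-D3(BJ)/def2-SVP to PBE0-D3(BJ)/def2-TZVP//B3LYP-D3(BJ)/def2-SVP raises the barrier, counted from the reactant at its lowest located minimum, by 2.6 kcal/mol. Likewise, in electronic energy in the gas phase, the change from B3LYP-D3(BJ)/def2-SVP to ωB97X-D/def2-SVP//B3LYP-D3(BJ)/def2-SVP raises the barrier, counted from the reactant at its lowest located minimum, by 6.2 kcal/mol.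

Last comes where the step leads. The path yields a reaction energy of -15.4 kcal/mol in electronic energy between the minima at the two ends of the path at ωB97M-V/def2-TZVP//B3LYP-D3(BJ)/def2-SVP in the gas phase. Its geometry level has a reaction energy of -13.2 kcal/mol in electronic energy between the minima at the two ends of the path at B3LYP-D3(BJ)/def2-SVP in the gas phase. The two molecules show a reaction energy of -14.6 kcal/mol in electronic energy between the separate, relaxed molecules of the two sides at ωB97M-V/def2-TZVP//B3LYP-D3(BJ)/def2-SVP in the gas phase. The blind forecast of -16.0 kcal/mol for the reaction energy in electronic energy between the separate, relaxed molecules of the two sides at ωB97M-V/def2-TZVP//B3LYP-D3(BJ)/def2-SVP in the gas phase was 1.4 kcal/mol too low, which counts as a hit.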